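Two bonds have to break in `CC(C)(C)Oc1cccc(-[c:1]2[n:5][s:7][c:2](=O)[o:6]2)c1>>CC(C)(C)Oc1cccc([C:1]#[N+:5][S-:7])c1.O=[C:2]=[O:6]`, C1-O6 and S7-C2, and no new bond has to form. The five-membered ring of the reactant runs through C1, N5, S7, C2 and O6, with the aryl group on C1 and a carbonyl oxygen on C2. The aryl ring carries a tert-butoxy group and stays untouched as drawn. Cutting C1-O6 and S7-C2 divides the ring into two pieces, so C2 leaves with O6 and the carbonyl oxygen, while C1, N5 and S7 remain joined as a chain. In the carbon dioxide, C2-O6 rises to a double bond. In the other product, C1 and N5 are drawn with a triple bond, N5 carries a formal positive charge and S7 a formal negative charge. As drawn, from left to right, this step is a loss of carbon dioxide from a 1,3,4-oxathiazol-2-one to a nitrile sulfide.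

The saddle point and the minima on both sides were optimised at B3LYP-D3(BJ)/def2-SVP, and every other level is a single point on those structures. How high is the barrier at the level of the geometry? What do the other levels give for this saddle point? And how far does each of them lie from the first number?

Throughout, energies are given in electronic energy at B3LYP-D3(BJ)/def2-SVP in the gas phase, unless something else is named, and a barrier is counted from the reactant at its lowest located minimum. The optimised structures give a 32.7 kcal/mol barrier in electronic energy above the reactant at its lowest located minimum at B3LYP-D3(BJ)/def2-SVP in the gas phase. With the functional kept and the basis set changed, a single point delivers a 32.2 kcal/mol barrier in electronic energy above the reactant at its lowest located minimum at B3LYP-D3(BJ)/def2-TZVP//B3LYP-D3(BJ)/def2-SVP in the gas phase. A single point with a different functional on that same basis set gives a 40.7 kcal/mol barrier in electronic energy above the reactant at its lowest located minimum at ωB97M-V/def2-TZVP//B3LYP-D3(BJ)/def2-SVP in the gas phase.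

Now the two sides of the reaction, carbon dioxide and the nitrile sulfide apart from each other. The calculation at the level of the geometry arrives at a reaction energy in electronic energy between the separate, relaxed molecules of the two sides at B3LYP-D3(BJ)/def2-SVP in the gas phase that comes to 14.6 kcal/mol. The first single point supplies a reaction energy in electronic energy between the separate, relaxed molecules of the two sides at B3LYP-D3(BJ)/def2-TZVP//B3LYP-D3(BJ)/def2-SVP in the gas phase that comes to 11.6 kcal/mol. The second one supplies a reaction energy in electronic energy between the separate, relaxed molecules of the two sides at ωB97M-V/def2-TZVP//B3LYP-D3(BJ)/def2-SVP in the gas phase that comes to 21.8 kcal/mol.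

Back at the saddle point, each single point can be placed beside the barrier of the optimisation, in the same order of levels. For the change of basis set, set against B3LYP-D3(BJ)/def2-SVP, B3LYP-D3(BJ)/def2-TZVP//B3LYP-D3(BJ)/def2-SVP moves the barrier, counted from the reactant at its lowest located minimum, by 0.5 kcal/mol, which counts as about the same, both in electronic energy in the gas phase. For the change of functional as well, set against B3LYP-D3(BJ)/def2-SVP, ωB97M-V/def2-TZVP//B3LYP-D3(BJ)/def2-SVP raises the barrier, counted from the reactant at its lowest located minimum, by 8.1 kcal/mol, both in electronic energy in the gas phase.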